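Student: In `FC(F)(F)[C:4]([CH:3]=[CH2:7])=[O:6].C1C[CH:5]=[CH:1]O1>>FC(F)(F)[C:4]1=[CH:3][CH2:7][C@H:5]2CCO[C@H:1]2[O:6]1`, which new bond has come furthest at the transition state, the one between the vinyl end of the enone and the ring alkene carbon, or the one between the carbonyl oxygen and the ring carbon next to oxygen?

Tutor: As drawn, a vinyl ketone bearing a trifluoromethyl group meets a five-membered cyclic enol ether, and a bicyclic acetal results. Two bonds form, C7-C5 and O6-C1. In the pieces of the calculation, partner A is `[CH2:7]=[CH:3][C:4](=[O:6])C(F)(F)F`, which bears C3, C4, O6 and C7, and partner B is `[CH:5]1=[CH:1]OCC1`, which bears C1 and C5. For these two molecules, at the reactant end of the path the two partners lie side by side in one complex.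

Reactant end of the path, transition state, product end: in that order, the Wiberg orders (IAO basis, at B3LYP-D3(BJ)/def2-SVP) of the bonds that change: C7-C5 0.01, 0.48, 1.00; O6-C1 0.00, 0.14, 0.87; C3-C4 1.04, 1.31, 1.77; C7-C3 1.88, 1.39, 1.03; C4-O6 1.83, 1.57, 1.06; C5-C1 1.83, 1.39, 0.97.

Of the carbon-carbon bond and the carbon-oxygen bond that close the six-membered ring of reacting atoms, endo in shape, at the transition state C7-C5, which forms, has gone through 48% of its change in bond order, the most among the bonds that form or break, and O6-C1, which forms, through 16%, the least.

The IAO charges on the labelled atoms, at B3LYP-D3(BJ)/def2-SVP, in e, again at the reactant end of the path, the transition state and the product end: C7 -0.21, -0.18, -0.24; C3 -0.20, -0.28, -0.22; C4 0.33, 0.24, 0.13; O6 -0.38, -0.47, -0.35; C5 -0.23, -0.19, -0.12; C1 0.06, 0.16, 0.27.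

C1 is the alkene carbon of the enol ether that already holds the ring oxygen, and in the product it sits between two oxygen atoms; the largest shift toward positive charge among the labelled atoms on the way to the transition state is C1's: 0.10 e. Summed without regard to sign, the charge on the labelled atoms is larger at the transition state than at either end of the path. For the five-membered ring molecule with its ring oxygen, the calculation finds that partner B as a whole bears a net charge of +0.32 e at the transition state: it has given up that much negative charge to the other partner. Added up over the changing bonds that end at one atom, the Wiberg orders at the reactant end of the path, at the transition state and at the product end come to: C1 (O6-C1 and C5-C1): 1.83, 1.53, 1.84, lowest at the transition state.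

The approach of the trifluoromethyl ketone to the enol ether has a 12.5 kcal/mol barrier in electronic energy above the separated molecules at ωB97M-V/def2-TZVP//B3LYP-D3(BJ)/def2-SVP in the gas phase.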